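The propyl member: `CCC[C:5]1=[C:3](C(F)(F)F)[C@H:9]2CC[C@@H:4]1[C:2]2=[O:7]>>CCC[C:5]1=[CH:4]CC[CH:9]=[C:3]1C(F)(F)F.[C-:2]#[O+:7]`

The methoxycarbonyl member: `COC(=O)[C:5]1=[C:3](C(F)(F)F)[C@@H:9]2CC[C@H:4]1[C:2]2=[O:7]>>COC(=O)[C:5]1=[CH:4]CC[CH:9]=[C:3]1C(F)(F)F.[C-:2]#[O+:7]`

The two reactions shown share their class: either one, taken from left to right as drawn, is a cheletropic loss of carbon monoxide from a cyclic ketone to a diene.

Same in both members, left-hand side: one bridged bicyclic ketone. C2 carries O7 as its carbonyl oxygen and is the one-atom bridge between C4 and C9. C3 and C5 form a second bridge, joined by the double bond of the bicycle, and C3 bears a trifluoromethyl group.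

Same in both members, right-hand side: two separate molecules. One is a six-membered ring with two carbon-carbon double bonds and no ketone; the other is carbon monoxide.

Bond changes, shared by the two members. Gone on the right-hand side are C9-C2 and C4-C2, which leaves C2 bonded to O7 alone. C9-C3 and C5-C4, drawn single on the left, are double on the right. C3-C5 is drawn double on the left and single on the right. C2-O7 is double on the left and triple on the right, with a formal minus charge on C2 and a formal plus charge on O7.

The one changed group is the group on C5: propyl in the propyl member, methoxycarbonyl in the methoxycarbonyl member. On both sides it is bonded directly to C5, one end of C3-C5 and of C5-C4. C5 is also next to C4, one end of the lost bond C4-C2.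

For both members the reaction energy is taken between the separate, relaxed molecules of the two sides, right-hand side less left-hand side; lower means more negative or less positive, and a lower member is named only where the two differ by more than 1.0 kcal/mol; at neither level is a structure relaxed again: reactants and products stand as optimised at B3LYP-D3(BJ)/def2-SVP; what is compared throughout is the electronic reaction energy in the gas phase.

At B3LYP/def2-SVP the reaction energy of the propyl member is 8.1 kcal/mol and that of the methoxycarbonyl member 5.7 kcal/mol; the difference comes to 2.4 kcal/mol, and the lower value belongs to the methoxycarbonyl member.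

At B3LYP-D3(BJ)/def2-SVP, 12.3 kcal/mol is computed as the reaction energy of the propyl member, 9.7 kcal/mol as that of the methoxycarbonyl member: the methoxycarbonyl member is lower in reaction energy by 2.6 kcal/mol.

The methoxycarbonyl member's reaction energy less the propyl member's equals the energy of an exchange on paper, in which the methoxycarbonyl member's reaction runs forwards and the propyl member's backwards.

The shifts from B3LYP/def2-SVP to B3LYP-D3(BJ)/def2-SVP are +4.2 kcal/mol (the propyl member) and +4.0 kcal/mol (the methoxycarbonyl member); that takes the difference from -2.4 kcal/mol to -2.6 kcal/mol: a change of 0.2 kcal/mol.

For this class the count runs over 320 pairs, which draw on 264 reactions: a reaction energy shifts by 3.9 kcal/mol in the median, a difference by 0.2 kcal/mol (sizes only); eight in ten differences change by 0.4 kcal/mol at most; for the 192 pairs that can be ranked at B3LYP/def2-SVP, the ranking at B3LYP-D3(BJ)/def2-SVP is the same in 178, reversed in none and too close to call in 14; this pair was itself counted for the class.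

For a pair of the class that was not counted, the difference at B3LYP-D3(BJ)/def2-SVP can be put equal to the one at B3LYP/def2-SVP, a rule that is off by 0.4 kcal/mol or less eight times out of ten; the ranking is kept in 178 of 192 ranked pairs; single reaction energies are shifted at least twice as much, 3.9 kcal/mol against 0.2 kcal/mol in the median; the accuracy of either level is not what these counts test.

In this pair the difference changes by 0.2 kcal/mol, within the rule's 0.4 kcal/mol; at B3LYP/def2-SVP as at B3LYP-D3(BJ)/def2-SVP, the lower reaction energy belongs to the methoxycarbonyl member.

How often such an estimate holds was counted on some computed cases of the class; for further cases it may hold less often.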